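In `C[N+:3](=[CH2:1])[CH-:4]/[CH:6]=[C:8](/c1ccccc1Cl)[CH3:10]>>C[N:3]([CH3:1])/[CH:4]=[CH:6]\[C:8](c1ccccc1Cl)=[CH2:10]`, the hydrogen H10 stands on C10, a methyl carbon attached to C8, and C8 also bears a phenyl ring with a chlorine at one ortho position. The other reacting carbon, C1, is a methylene end doubly bonded to N3.

The step drawn here, read from left to right, is a [1,6] shift of hydrogen from a methyl group, cis to the dipole on the far carbon of the vinyl group, to the methylene end of a vinyl azomethine ylide, giving an N-methyl-1-aminodiene.

What is the molecule on the left? It has no net charge, yet it is drawn with two formal charges: plus on N3 and minus on C4, the carbon joined to N3 at the start of the vinyl group. Its two double bonds are N3-C1 and C8-C6.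

What is the molecule on the right? It is an uncharged open-chain diene, with double bonds between C4 and C6 and between C8 and C10. N3 is a neutral amine nitrogen at the C4 end of that diene, and C1 has become a methyl group on it. C10 is now a methylene end.

Which bonds are new and which are gone? H10-C1 forms and H10-C10 breaks, one bond to hydrogen for another. The other changes lie in the drawn bond orders: N3-C1 drops to a single bond, C8-C6 drops to a single bond, C6-C4 rises to a double bond and C10-C8 rises to a double bond.

The geometries, the harmonic frequencies and the energies all come from one level, B3LYP-D3(BJ)/def2-SVP in the gas phase; both reaction energies are differences between the reactant and the product, each at its lowest located minimum, product side less reactant side; throughout this class one molecule becomes another; 298.15 K, every species an ideal gas at 1 atm; the entropy term means minus the temperature times the entropy of the product side less that of the reactant side, so lost entropy shows as a plus. The electronic reaction energy of this step, -18.9 kcal/mol, becomes -17.9 kcal/mol in free energy: the correction amounts to +1.0 kcal/mol. By itself the entropy term is +0.5 kcal/mol: no molecule is gained or lost, so almost none of the free motion becomes vibration, or vibration free motion; the rest of the correction, +0.5 kcal/mol, is zero-point energy and thermal enthalpy. Leaving the class aside and counting all 17,607 computed steps in which one molecule becomes another, none larger than 26 non-hydrogen atoms, the correction has a median of +0.1 kcal/mol, and four in five lie between -1.6 kcal/mol and +3.1 kcal/mol; so the rule by the count of molecules reads, for a step of no known class: its electronic reaction energy unchanged, with 3.0 kcal/mol as the margin. Taken by itself, this class has 127 counted steps with a median correction of +1.4 kcal/mol, and +0.3 kcal/mol to +2.5 kcal/mol holds four in five; the step told here stands inside that range. The class's own rule puts the reaction energy in free energy of a further step of the class at its electronic reaction energy plus 1.4 kcal/mol, margin 1.1 kcal/mol (how far that range reaches from its median: at least four in five of the counted steps stay within that margin); the margins told here describe the correction's spread, not the reaction energy's accuracy; the class's margin, 1.1 kcal/mol, is more than half of its median correction's 1.4 kcal/mol: the class's rule tells the sign of the correction rather than its size. Worked on this step, the rule by the count of molecules keeps -18.9 kcal/mol; the calculation has -17.9 kcal/mol; the two lie 1.0 kcal/mol apart, inside the count's margin of 3.0 kcal/mol. By the class's median, -18.9 kcal/mol plus 1.4 kcal/mol, the estimate for this step is -17.5 kcal/mol: a gap of 0.4 kcal/mol to the computed -17.9 kcal/mol, inside the class's margin of 1.1 kcal/mol; of the two the class's rule lands nearer.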